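Look at the two bonds that have to be made in `C[CH:2]=[N+:8]=[N-:5].COC(=O)C[C:4]#[CH:3]>>COC(=O)C[C:4]1=[CH:3][C@H:2](C)[N:8]=[N:5]1`: C2-C3 and N5-C4. Neither exists on the left, so take the partners one at a time. What do you have in `C[CH:2]=[N+:8]=[N-:5]`? A chain of three atoms, C2, N8 and N5, with a methyl group and a hydrogen on C2, a formal positive charge on N8 and a formal negative charge on N5. And in `COC(=O)C[C:4]#[CH:3]`? A triple bond between C3 and C4, with a hydrogen on C3 and, on C4, a methylene group that carries the ester group. Now match the ends. C2 goes to C3 and N5 goes to C4, so the chain and the alkyne close up into a ring. Count it in `COC(=O)C[C:4]1=[CH:3][C@H:2](C)[N:8]=[N:5]1`: five atoms, C2, C3, C4, N5 and N8. Which other bonds does the drawing ask you to follow? C2-N8 drops to a single bond. C3-C4 is drawn triple on the left and double in the ring. The methyl group and the ester group stay on the same atoms on both sides.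

As drawn, from left to right, this step is a 1,3-dipolar cycloaddition of a diazo compound to an alkyne.

Two conventions for what comes next. The setting, unless another is named: electronic energy, B3LYP-D3(BJ)/def2-SVP, the gas phase, with a barrier measured from the complex of the two partners. Bond orders are Wiberg bond orders in the IAO basis. Along the path the bonds change in one stage.

You have two things to ask of this path: where its transition state lies, and how high it stands. Keep your eye on C2-C3 and N5-C4 as you go. Where does the transition state lie? 29% of the stretch of the path in which the bonds change lies before the transition state. Now read C2-C3 and N5-C4 at that spot: 29% into the stretch of the path in which the bonds change, the electronic energy at B3LYP-D3(BJ)/def2-SVP in the gas phase stands at 17.7 kcal/mol above the complex of the two partners; C2-C3 is 2.24 Å long (bond order 0.30), N5-C4 is 2.40 Å long (0.22). How high is that saddle point? The calculation gives a barrier of 17.7 kcal/mol at B3LYP-D3(BJ)/def2-SVP in the gas phase, in electronic energy, above the complex of the two partners. Beside it stands a barrier of 18.2 kcal/mol at ωB97M-V/def2-TZVP//B3LYP-D3(BJ)/def2-SVP in the gas phase, in electronic energy, above the complex of the two partners. And how far have the two new bonds come there, judged by bond order? At the transition state the two forming bonds stand, on average, at 25% of their change in bond order; under 40% counts as early and over 60% as late, so it is early; the per cent of the stretch measures something else, the place on the way.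

Go on along the path and stay with C2-C3 and N5-C4: 75% into the stretch of the path in which the bonds change, the electronic energy at B3LYP-D3(BJ)/def2-SVP in the gas phase stands at 17.0 kcal/mol below the complex of the two partners; C2-C3 is 1.65 Å long (bond order 0.91), N5-C4 is 1.92 Å long (0.73). The path goes on beyond the point at 75% of that stretch: the energy there is still 33.3 kcal/mol above the minimum at the product end of the path. The step has a -50.3 kcal/mol reaction energy at B3LYP-D3(BJ)/def2-SVP in the gas phase, in electronic energy, between the minima at the two ends of the path.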